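The forecaster thought of a high-energy dipole meeting a conjugated alkene. I write the step down: `Fc1ccccc1[C:8]#[N+:5][S-:7].c1coc([CH:4]=[CH2:2])n1>>Fc1ccccc1[C:8]1=[N:5][S:7][CH2:2][C@H:4]1c1ncco1`.

As drawn, from left to right, this step is a 1,3-dipolar cycloaddition of a nitrile sulfide to an alkene.

Partner A is `Fc1ccccc1[C:8]#[N+:5][S-:7]`, which bears N5, S7 and C8, and partner B is `[CH2:2]=[CH:4]c1ncco1`, which bears C2 and C4.

I read the structures. In partner A the fluorinated aryl group stands on C8, C8 is joined to N5, and N5 is joined to S7. In partner B, C4 and C2 are the two vinyl carbons, and C4 carries the oxazole ring. Two bonds form: C8-C4 and S7-C2. C4-C2 drops to a single bond, and C8-N5 drops from a triple to a double bond. The product holds a new five-membered ring.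

Now the forecaster's route to a barrier. The forecaster reasoned that a short-lived dipole of this kind would add readily to an alkene. It reasoned that conjugation with the oxazole ring would activate the alkene further. It expected some cost from the pairing of C8 with the substituted carbon C4. That should keep the barrier away from the very lowest such a dipole could show. The forecaster concluded that these pulls would fix the climb above the complex.

Then the geometry. The forecaster reasoned that sulfur was large and soft, with long bonds. It expected S7-C2 to be the longer contact at the transition state, and that C8-C4 would be the shorter one. The forecaster reasoned that the step would give off much energy, since two sigma bonds and a ring would replace a pi bond and a high-energy dipole. It expected an early saddle point with both bonds still long.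

I add nothing to that. I turn to the calculation.

Unless something else is named, an energy here is an electronic energy at ωB97M-V/def2-TZVP on geometries from B3LYP-D3(BJ)/def2-SVP in the gas phase, and a barrier is counted from the complex of the two partners.

What form does the path take? The path has a single stage.

I fix the two ends next: the step comes with a reaction energy in electronic energy between the minima at the two ends of the path at ωB97M-V/def2-TZVP//B3LYP-D3(BJ)/def2-SVP in the gas phase that comes to -42.0 kcal/mol.

How high is the climb? The barrier in electronic energy above the complex of the two partners in the gas phase, always with the saddle point and the minima on both sides as optimised at B3LYP-D3(BJ)/def2-SVP, comes to 11.6 kcal/mol at B3LYP-D3(BJ)/def2-SVP, 14.3 kcal/mol at M06-2X/6-311+G(d,p), 14.4 kcal/mol at M06-2X/6-31G(d), 14.2 kcal/mol at ωB97X-D/def2-SVP and 12.9 kcal/mol at ωB97M-V/def2-TZVP. The blind forecast of 13.0 kcal/mol for the barrier in electronic energy above the complex of the two partners at ωB97M-V/def2-TZVP//B3LYP-D3(BJ)/def2-SVP in the gas phase was 0.1 kcal/mol too high, which counts as a hit.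

Where does the energy of the climb go? I pull the two partners apart at the saddle point and look at each. The electronic distortion energy of partner B at B3LYP-D3(BJ)/def2-SVP in the gas phase, 6.2 kcal/mol, is smaller than that of partner A, 17.0 kcal/mol. Set against that stands an electronic interaction energy of -20.7 kcal/mol between the two distorted partners at the transition state at B3LYP-D3(BJ)/def2-SVP in the gas phase.

Now the frontier orbitals. I take a gap of 4.3 eV from the HOMO of partner B to the LUMO of partner A at B3LYP-D3(BJ)/def2-SVP, and beside it a gap of 4.5 eV from the HOMO of partner A to the LUMO of partner B at B3LYP-D3(BJ)/def2-SVP.

On to the geometry. I begin at the finished ring, where the path has a C8-C4 distance of 1.54 Å at the product end of the path and an S7-C2 distance of 1.85 Å. Now the saddle point itself. The optimised structure has a C8-C4 distance of 2.29 Å at the transition state. The forecast of 2.30 Å for C8-C4 was 0.01 Å too long, which counts as a hit. On the sulfur side the same structure has an S7-C2 distance of 2.54 Å. The forecast of 2.55 Å for S7-C2 was 0.01 Å too long, which counts as a hit.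

Lengths are done. I need the electrons next. By bond order is meant the Wiberg bond order in the IAO basis, by charge the IAO charge, at B3LYP-D3(BJ)/def2-SVP.

The charges come now. For sulfur I set a charge of -0.08 e on S7 at the reactant end of the path beside a charge of 0.09 e on S7 at the transition state. For the nitrile carbon I set a charge of 0.12 e on C8 at the reactant end of the path beside a charge of 0.12 e on C8 at the transition state. Then the partners as wholes: partner A has given up 0.09 e of charge at the transition state, and partner B has taken up 0.09 e of charge at the transition state.

How far along is the saddle point? The new contacts carry a C8-C4 bond order of 0.26 at the transition state and an S7-C2 bond order of 0.36. The bonds inherited from the partners stand at a C8-N5 bond order of 2.13 and a C4-C2 bond order of 1.53. I take the new contacts one at a time. C8-C4 has covered 27% of the way to its product bond order. S7-C2 has covered 36% of the way to its product bond order. The two forming bonds have made 32% of their change in bond order on average. The blind forecast that the transition state would be early holds: the saddle point is early.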